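`C[CH2:1][OH:3].c1coc([C:6](C2CC2)=[O:7])n1`

What happens when this alcohol meets this ketone, and how high is the climb?

Let us take it slowly and start with what the drawing shows. On the alcohol, C1 carries a methyl group, the oxygen O3 and the hydrogen H1, and H3 sits on O3. On the ketone, the carbonyl carbon C6 is double-bonded to O7. C6 also carries a cyclopropyl ring and an oxazole ring, attached through the ring carbon between that ring's oxygen and nitrogen. Written out with labels, the step is `C[CH2:1][OH:3].c1coc([C:6](C2CC2)=[O:7])n1>>C[CH:1]=[O:3].c1coc([C@@H:6](C2CC2)[OH:7])n1`.

The step drawn here, read from left to right, is an uncatalysed transfer of two hydrogens from an alcohol to a carbonyl group.

Read across the arrow. H1-C6 forms and H3-O7 forms, while H1-C1 breaks and O3-H3 breaks. C1-O3 rises to a double bond, and C6-O7 drops to a single bond.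

What might one expect from the structures alone? The forecaster reasoned that both hydrogens would cross in the same event. It expected a path in one stage with no intermediate. The forecaster judged the climb costly because no metal or acid would be there to polarise the carbonyl group. It reasoned that H3 would shift readily between the two oxygens, so H3-O7 should change before H1-C6. The forecaster expected the passage of H1 to be the slow part. It judged the step roughly balanced in energy, so it expected a central transition state.

Now to the calculation, and to one convention for everything that comes next. Unless the sentence names something else, read every energy as electronic energy at B3LYP-D3(BJ)/def2-SVP in the gas phase and every barrier as measured from the complex of the two partners. The charges are IAO charges and the bond orders are of Wiberg's kind, in the IAO basis.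

Watch the two hydrogens H1 and H3: at 2% of the stretch of the path in which the bonds change, the electronic energy at B3LYP-D3(BJ)/def2-SVP in the gas phase is 12.3 kcal/mol above the complex of the two partners, with H1-C6 at 1.91 Å (bond order 0.05), H3-O7 at 1.61 Å (0.11), H1-C1 at 1.10 Å (0.89), O3-H3 at 0.98 Å (0.76).

How many stages does the path have? The blind forecast that the path would run in one stage holds: the path runs in one stage.

Where does the transition state lie? 50% of the stretch of the path in which the bonds change lies before the transition state. The blind forecast that the transition state would be central holds: the four forming and breaking bonds have made 53% of their change in bond order at the transition state, on average: by that measure (under 40% early, over 60% late) it is central; where it lies on the way, in per cent of the stretch, is another measure.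

Do the bonds change together or one after the other? The blind forecast that H3-O7 would change before H1-C6 along the path does not hold: along the path H3-O7 and H1-C6 change together. Compare the two new bonds: H3-O7 reaches half of its change at 48% of the stretch of the path in which the bonds change, and H1-C6 reaches half of its change at 51% of that stretch.

How high is the climb? The calculation gives a barrier that comes to 37.9 kcal/mol in electronic energy above the complex of the two partners at ωB97M-V/def2-TZVP//B3LYP-D3(BJ)/def2-SVP in the gas phase. Beside it stands a barrier that comes to 34.3 kcal/mol in electronic energy above the complex of the two partners at B3LYP-D3(BJ)/def2-SVP in the gas phase. The blind forecast of 40.0 kcal/mol for the barrier in electronic energy above the complex of the two partners at B3LYP-D3(BJ)/def2-SVP in the gas phase lies 5.7 kcal/mol over the calculated value.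

Now turn to H1-C1 and O3-H3: at 100% of the stretch of the path in which the bonds change, the electronic energy at B3LYP-D3(BJ)/def2-SVP in the gas phase is 19.8 kcal/mol above the complex of the two partners, with H1-C6 at 1.11 Å (bond order 0.84), H3-O7 at 0.98 Å (0.76), H1-C1 at 1.80 Å (0.07), O3-H3 at 1.68 Å (0.10).

The path goes on beyond the point at 100% of that stretch: the energy there is still 12.6 kcal/mol above the minimum at the product end of the path. The step comes out with a reaction energy of 7.2 kcal/mol in electronic energy between the minima at the two ends of the path at B3LYP-D3(BJ)/def2-SVP in the gas phase. At this level and between these minima, the step lies uphill of the rough balance in energy that the forecaster expected.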